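I start with the bonds to make and break in `Cn1cc(C(F)(F)F)[n:6][c:3]1[N:1]=[N+:2]=[N-:7]>>Cn1cc(C(F)(F)F)[n:6]2[c:3]1[n:1][n:2][n:7]2`. N6-N7 is the new bond. Nothing has to break: C3-N1, N2-N7 and N6-C3 are bonds on both sides of the arrow. N7 is the end of the open three-nitrogen chain on C3, and N6 is the ring nitrogen next to C3. Joining N6 to N7 closes a ring of N6, C3, N1, N2 and N7. I count the product again. It has two five-membered rings that share one edge, and the new ring holds four nitrogens and one carbon. The methyl group and the trifluoromethyl group stay where they are drawn. The step drawn here, read from left to right, is an azide-tetrazole ring closure.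

That gives me three questions. How high is the saddle point on the way to the closed ring? From which point do I count it? Does the number change when I change the level? I take them in that order.

Before any energy, I fix the terms: barriers are counted from the reactant at its lowest located minimum; unless something else is named they are given in electronic energy, in the gas phase, at ωB97M-V/def2-TZVP//B3LYP-D3(BJ)/def2-SVP. The saddle point of this ring closure has a barrier in electronic energy above the reactant at its lowest located minimum at ωB97M-V/def2-TZVP//B3LYP-D3(BJ)/def2-SVP in the gas phase that comes to 25.6 kcal/mol.

Now the starting point. That count begins at the reactant at its lowest located minimum. The minimum at the reactant end of the path is a starting point of its own. From that minimum, the same saddle point has a barrier in electronic energy above the minimum at the reactant end of the path at ωB97M-V/def2-TZVP//B3LYP-D3(BJ)/def2-SVP in the gas phase that comes to 25.7 kcal/mol.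

Now the level. I keep the geometries and change only the method behind the energy. The barrier in electronic energy above the reactant at its lowest located minimum in the gas phase, always with the saddle point and the minima on both sides as optimised at B3LYP-D3(BJ)/def2-SVP, comes to 27.6 kcal/mol at B3LYP-D3(BJ)/def2-SVP, 27.3 kcal/mol at B3LYP-D3(BJ)/def2-TZVP, 30.1 kcal/mol at M06-2X/def2-TZVP, 27.6 kcal/mol at PBE0-D3(BJ)/def2-SVP and 25.6 kcal/mol at ωB97M-V/def2-TZVP.

Next I set the levels one at a time against the level of the geometry. Going from B3LYP-D3(BJ)/def2-SVP to B3LYP-D3(BJ)/def2-TZVP//B3LYP-D3(BJ)/def2-SVP, in electronic energy in the gas phase, moves the barrier, counted from the reactant at its lowest located minimum, by 0.3 kcal/mol, which counts as about the same. I move on to the next one. Going from B3LYP-D3(BJ)/def2-SVP to M06-2X/def2-TZVP//B3LYP-D3(BJ)/def2-SVP, in electronic energy in the gas phase, raises the barrier, counted from the reactant at its lowest located minimum, by 2.4 kcal/mol. One remains. Going from B3LYP-D3(BJ)/def2-SVP to PBE0-D3(BJ)/def2-SVP//B3LYP-D3(BJ)/def2-SVP, in electronic energy in the gas phase, moves the barrier, counted from the reactant at its lowest located minimum, by 0.1 kcal/mol, which counts as about the same.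

Last, I look at where the step leads, at the closed ring. The step has a reaction energy in electronic energy between the minima at the two ends of the path at B3LYP-D3(BJ)/def2-SVP in the gas phase that comes to 14.9 kcal/mol. The step also has a reaction energy in electronic energy between the minima at the two ends of the path at ωB97M-V/def2-TZVP//B3LYP-D3(BJ)/def2-SVP in the gas phase that comes to 9.5 kcal/mol.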